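`N#Cc1ccc([C@@:8]23[CH:1]=[CH:5][C@@H:10]([CH:2]=[CH:7]2)[CH2:4][CH2:9]3)cc1`

Two bonds are at issue, C8-C9 and C10-C4, in the step `N#Cc1ccc([C@@:8]23[CH:1]=[CH:5][C@@H:10]([CH:2]=[CH:7]2)[CH2:4][CH2:9]3)cc1>>N#Cc1ccc(-[c:8]2[cH:1][cH:5][cH:10][cH:2][cH:7]2)cc1.[CH2:4]=[CH2:9]`.

The step drawn here, read from left to right, is a retro-Diels-Alder loss of an alkene from a bicyclooctadiene to an arene.

What is the molecule on the left? It is a bicyclic frame of eight carbons with C8 and C10 as its bridgeheads. Three two-carbon bridges span them: C1-C5 and C7-C2, each drawn double, and C9-C4, drawn single. Any two of the bridges, with both bridgeheads, make a six-membered ring.

What stands on the right? There are two molecules. One is ethene, made of C4 and C9. The other holds a six-membered arene ring of C8, C1, C5, C10, C2 and C7, joined through C8 to a second benzene ring that carries a cyano group at its para position.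

Which bonds are gone, and which are new? C8-C9 and C10-C4 break, and these two are the only bonds lost. No pair of atoms that stood apart on the left is bonded on the right. C4-C9 rises to a double bond. C8-C1, C8-C7, C5-C10 and C10-C2 gain double-bond character, and C1-C5 and C2-C7 become ring bonds of the arene.

What sits at the atoms that lose a bond? C8 bears the para-cyanophenyl group, C10 bears a hydrogen, and C4 and C9 are methylene carbons. C8-C9 therefore ends at the substituted bridgehead and C10-C4 at the unsubstituted one.

The level is B3LYP-D3(BJ)/def2-SVP in the gas phase, for geometries and harmonic frequencies too; both reaction energies are differences between the separate, relaxed molecules of the two sides, product side less reactant side; the class is one in which one molecule becomes two.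

A correction of -4.1 kcal/mol leads from this step's reaction energy of -7.1 kcal/mol in electronic energy to -11.2 kcal/mol with zero-point energy.

The correction is a change in zero-point energy, the energy that every vibration keeps even at absolute zero: two molecules made from one have fewer vibrations together than the one had.

For the 8,144 computed steps of whatever class in which one molecule becomes two, the largest with 24 non-hydrogen atoms, the middle one of the corrections is -3.8 kcal/mol; four in five stay between -5.0 kcal/mol and -2.4 kcal/mol; for a step whose class is not counted, that gives: electronic reaction energy less 3.8 kcal/mol, margin 1.4 kcal/mol.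

Within the class, over 149 counted steps, the correction has its median at -4.4 kcal/mol; -4.9 kcal/mol to -3.6 kcal/mol holds four of five; this step's own correction lies inside that range.

With the class known, take 4.4 kcal/mol off a further step's electronic reaction energy to get the one with zero-point energy, with a margin of 0.8 kcal/mol, that range's farthest reach from its median; neither margin says how accurate a reaction energy is at this level: each measures the spread of the correction.

For this step the coarser estimate is -10.9 kcal/mol, the computed value -11.2 kcal/mol: 0.3 kcal/mol away, inside the coarser rule's margin of 1.4 kcal/mol.

The class's rule on this step: -7.1 kcal/mol less 4.4 kcal/mol gives -11.5 kcal/mol, 0.3 kcal/mol from the computed -11.2 kcal/mol, inside the class's margin of 0.8 kcal/mol; of the two rules neither lands nearer.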